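What can be said about this barrier before anything is computed for this molecule? The drawings come first. The reactant is `C[O:2][CH:1](N)[CH2:5][CH2:4]N` and the product is `C[O:2][CH2:5][CH:1](N)[CH2:4]N`.

In the reactant, C1 carries the methoxy oxygen O2 and an amino group, and it is joined to the methylene carbon C5. C5 is joined to C4, and C4 bears the second amino group. In the product, O2 sits on C5 and C4 sits on C1.

Which bonds must change to get there? C1-O2 breaks and C5-O2 forms. C5-C4 breaks and C1-C4 forms. C1 and C5 are bonded in both drawings, and the reacting atoms form a ring of four atoms at the transition state.

To what set of computed reactions does this bond change belong?

The class is defined by the bonds that form and break (C1-C4 and C5-O2 form, and C5-C4 and C1-O2 break), by one reactant molecule and by the RGD1 data set, computed anew at B3LYP-D3(BJ)/def2-SVP; nothing else is shared by rule. The numbers of the class are counted over the 57 reactions of this class from the RGD1 data set that we have computed anew, each with a path of our own that joins its two ends.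

How are the energies counted? Throughout, barriers are counted from the minimum at the reactant end of the path; unless something else is named they are given in electronic energy, in the gas phase, at ωB97M-V/def2-TZVP//B3LYP-D3(BJ)/def2-SVP.

How high do the barriers of this set lie? The count over these reactions yields a median barrier of the class of 86.7 kcal/mol in electronic energy above the minimum at the reactant end of the path. That median is the anchor. Beside it stands a median reaction energy of the class of -4.1 kcal/mol in electronic energy.

What does the card say for the present molecule, and how good was that? Here the class card's estimate of 86.6 kcal/mol for the barrier in electronic energy above the minimum at the reactant end of the path at ωB97M-V/def2-TZVP//B3LYP-D3(BJ)/def2-SVP in the gas phase, made without this reaction, came out 8.1 kcal/mol too low. How reliable is such an estimate across the set? The test of the card yields a mean absolute error of 4.1 kcal/mol for the card's own estimate of the barrier in electronic energy (the median of the other members), each member left out in turn.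

What did the calculation on the molecule itself find? The path over the saddle point has a 94.7 kcal/mol barrier in electronic energy above the minimum at the reactant end of the path at ωB97M-V/def2-TZVP//B3LYP-D3(BJ)/def2-SVP in the gas phase. Between its ends lies a reaction energy of 4.8 kcal/mol in electronic energy between the minima at the two ends of the path at ωB97M-V/def2-TZVP//B3LYP-D3(BJ)/def2-SVP in the gas phase.

Where on the path does the saddle point lie, and how far have the four bonds changed there? For this question, bond orders are Wiberg bond orders in the IAO basis, at B3LYP-D3(BJ)/def2-SVP. By that measure, the saddle point is central. Of the two breaking bonds, at the transition state, C5-C4 is less advanced than C1-O2. Of the two forming bonds, C5-O2 and C1-C4 are about equally far along at the transition state. Across the two kinds, at the transition state, C5-C4 is further along than C5-O2.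

Which lengths does the set show for the bonds at C1? For the forming bond the count has a 10th-percentile C1-C4 length of 2.06 Å at the transition states of the class and a 90th-percentile C1-C4 length of 2.33 Å. For the breaking bond it has a median C1-O2 length of 2.18 Å and a 90th-percentile C1-O2 length of 2.46 Å.

How did the card do on the lengths of this reaction? For the forming carbon-carbon bond, the class card's estimate of 2.15 Å for C1-C4 at the transition state, made without this reaction, came out 0.16 Å too short. For the forming carbon-oxygen bond, the class card's estimate of 2.39 Å for C5-O2 at the transition state, made without this reaction, came out 0.31 Å too long. For the breaking carbon-carbon bond, the class card's estimate of 2.23 Å for C5-C4 at the transition state, made without this reaction, came out 0.14 Å too long. For the breaking carbon-oxygen bond, the class card's estimate of 2.17 Å for C1-O2 at the transition state, made without this reaction, came out 0.31 Å too short.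

What are the four distances themselves? The optimised saddle point has lengths of 2.31 Å for C1-C4 and 2.08 Å for C5-O2 and 2.09 Å for C5-C4 and 2.48 Å for C1-O2 at the transition state.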